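Student: How much does the barrier of this step shift when I take the same saddle point to another level of theory?

Tutor: Let us start from the drawing, before any energy: `CC/[CH:9]=[CH:2]/[CH:6]=[CH2:7].CO/[CH:5]=[CH:4]/C#N>>CC[C@H:9]1[CH:2]=[CH:6][CH2:7][C@@H:5](OC)[C@@H:4]1C#N`. Look at which groups sit on the reacting atoms. In the first molecule, C9 carries an ethyl group, and C7 at the other end is a bare methylene end. The inner carbons C2 and C6 carry hydrogen alone. In the second molecule, C5 carries the methoxy group and its neighbour C4 carries the cyano group.

Now read across the arrow. Two bonds form, C7-C5 and C9-C4. In the same step, C2-C9, C7-C6 and C5-C4 each drop to a single bond, and C6-C2 rises to a double bond. Walk round the product through C9, C2, C6, C7, C5 and C4 and you count a six-membered ring, with the ethyl, methoxy and cyano groups still on their original carbons.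

As drawn, from left to right, this step is a Diels-Alder reaction.

At the saddle point the reacting atoms form a ring of six atoms, and the shape is exo, with the cyano group as the reference group. That saddle point and the minima on both sides were optimised at B3LYP-D3(BJ)/def2-SVP, and every other level here is a single point on those geometries.

That leaves your question in three parts. Which way does each level shift the barrier, and by how much? What height results at each level? And what becomes of the reaction energy?

For the numbers to come, here the level is B3LYP-D3(BJ)/def2-SVP in the gas phase, energies are told in electronic energy and a barrier is measured from the separated molecules, save where something else is named.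

Take the shifts in turn, beginning with the first single point. Going from B3LYP-D3(BJ)/def2-SVP to B3LYP-D3(BJ)/def2-TZVP//B3LYP-D3(BJ)/def2-SVP, in electronic energy in the gas phase, raises the barrier, counted from the separated molecules, by 3.2 kcal/mol. Then comes the second single point. Going from B3LYP-D3(BJ)/def2-SVP to M06-2X/6-31G(d)//B3LYP-D3(BJ)/def2-SVP, in electronic energy in the gas phase, raises the barrier, counted from the separated molecules, by 1.6 kcal/mol. The third single point remains. Going from B3LYP-D3(BJ)/def2-SVP to M06-2X/6-311+G(d,p)//B3LYP-D3(BJ)/def2-SVP, in electronic energy in the gas phase, raises the barrier, counted from the separated molecules, by 2.8 kcal/mol.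

Now the heights themselves, in that order. The starting point is a 19.1 kcal/mol barrier in electronic energy above the separated molecules at B3LYP-D3(BJ)/def2-SVP in the gas phase. The first single point gives a 22.3 kcal/mol barrier in electronic energy above the separated molecules at B3LYP-D3(BJ)/def2-TZVP//B3LYP-D3(BJ)/def2-SVP in the gas phase. Next stands a 20.7 kcal/mol barrier in electronic energy above the separated molecules at M06-2X/6-31G(d)//B3LYP-D3(BJ)/def2-SVP in the gas phase. The third single point brings a 21.9 kcal/mol barrier in electronic energy above the separated molecules at M06-2X/6-311+G(d,p)//B3LYP-D3(BJ)/def2-SVP in the gas phase.

The product end of the path remains, taken the same way. The optimised structures themselves give a -36.3 kcal/mol reaction energy in electronic energy between the separate, relaxed molecules of the two sides at B3LYP-D3(BJ)/def2-SVP in the gas phase. The first single point gives a -29.6 kcal/mol reaction energy in electronic energy between the separate, relaxed molecules of the two sides at B3LYP-D3(BJ)/def2-TZVP//B3LYP-D3(BJ)/def2-SVP in the gas phase. Next stands a -43.2 kcal/mol reaction energy in electronic energy between the separate, relaxed molecules of the two sides at M06-2X/6-31G(d)//B3LYP-D3(BJ)/def2-SVP in the gas phase. The third single point brings a -39.8 kcal/mol reaction energy in electronic energy between the separate, relaxed molecules of the two sides at M06-2X/6-311+G(d,p)//B3LYP-D3(BJ)/def2-SVP in the gas phase.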